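The reactant side is an epoxide, a three-membered ring of two carbons and one oxygen. One ring carbon carries two methyl groups; the other carries a methyl group and an isocyanate group.

`C[C:9]1([N:7]=[C:8]=O)[O:5][C:2]1(C)[CH3:4]>>C/[C:9](=[N:7]/[C:8](=O)[CH3:4])[C:2](C)=[O:5]`

On the product side the ring is open, with a ketone next to an imine whose nitrogen bears an acetyl group. C4-C8 forms, while C4-C2 and C9-O5 break.

The Wiberg bond orders (IAO basis, at B3LYP-D3(BJ)/def2-SVP) of the bonds that change, each at the reactant end of the path, at the transition state and at the product end: C4-C8 0.00, 0.33, 0.98; C4-C2 1.01, 0.54, 0.00; C9-O5 0.92, 0.24, 0.06; C2-O5 0.89, 1.40, 1.87; C9-N7 0.98, 1.51, 1.87; C8-N7 1.95, 1.39, 1.07.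

C9-O5 is the ring bond between the epoxide oxygen and the carbon that holds the isocyanate group, and C4-C8 joins a methyl carbon to the isocyanate carbon; of the bonds that form or break, C9-O5, which breaks, has come furthest at the transition state, 79% of its change in bond order, and C4-C8, which forms, least, 33%.

The synchronicity at the transition state is 0.75: it is counted only over the bonds that form or break (C4-C8, C4-C2 and C9-O5), not over those that only change their order, and 1 would mean that all of them have gone through the same share of their change in bond order.

C4-C2 makes up 56% of the stretching of the three forming and breaking bonds in the transition state's imaginary mode (729i cm-1): the largest share.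

Atom by atom, the IAO charge, at B3LYP-D3(BJ)/def2-SVP, in e at the reactant end of the path, the transition state, the product end: C4 -0.39, -0.56, -0.44; C2 0.21, 0.31, 0.35; O5 -0.43, -0.52, -0.37; C9 0.31, 0.27, 0.14; N7 -0.33, -0.29, -0.24; C8 0.51, 0.52, 0.45.

C4 is the methyl carbon that leaves the dimethyl-bearing ring carbon C2 and ends on the isocyanate carbon C8, where it becomes the methyl of the acetyl group. In the computed charges, of the three places it is at the transition state that C4 is most negative: by 0.17 e against the reactant end of the path, by 0.12 e against the product end.

Reactant end of the path, transition state, product end: in that order, the sum of the Wiberg orders of the changing bonds that end at one atom: C4 (C4-C8 and C4-C2): 1.01, 0.87, 0.98, the transition state's the lowest of the three.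

Of every 100 labelled atoms, in the steps computed for this set as this one was, that have two or more changing bonds and are more negative at the transition state than at either end of the path, the sum of these bonds' orders is lowest at the transition state, by 0.10 or more against both ends, in 95, neither lowest nor highest by that much in 5, and highest in 0; C4 is one of the 95 with the lowest sum at the transition state.

For this methyl transfer with opening of the epoxide ring, the calculation finds a 72.5 kcal/mol barrier in electronic energy above the minimum at the reactant end of the path at ωB97M-V/def2-TZVP//B3LYP-D3(BJ)/def2-SVP in the gas phase.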